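Bonds to be made and broken in `CC(=O)OC[C:8]1=[C:7](C(F)(F)F)[C@H:5]2CC[C@@H:3]1[C:4]2=[O:9]>>CC(=O)OC[C:8]1=[CH:3]CC[CH:5]=[C:7]1C(F)(F)F.[C-:4]#[O+:9]`: C5-C4 and C3-C4 break, C5-C7 and C8-C3 rise to double bonds, C7-C8 drops to a single bond, and C4-O9, a double bond in the ketone, is drawn as a triple bond in carbon monoxide. Nothing forms between atoms that were unbonded in the reactant.

The reactant `CC(=O)OC[C:8]1=[C:7](C(F)(F)F)[C@H:5]2CC[C@@H:3]1[C:4]2=[O:9]` is a bicyclic ketone. C3 and C5 are its two bridgehead carbons, each with one hydrogen. Three links join them: C4 alone, which is the carbonyl carbon and carries O9; a chain of two plain methylene groups; and the pair C8 and C7, drawn with a double bond between them. As drawn, from left to right, this step is a cheletropic loss of carbon monoxide from a cyclic ketone to a diene.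

Now the step itself, atom by atom. C4 has no substituent of its own: its neighbours are O9, C3 and C5, and it leaves with O9 as `[C-:4]#[O+:9]`. The two bonds that break are the two that tie C4 to the bridgehead carbons. What stays behind is the diene `CC(=O)OC[C:8]1=[CH:3]CC[CH:5]=[C:7]1C(F)(F)F`, a six-membered carbon ring. Reading round it: C3 is double-bonded to C8, C8 is single-bonded to C7, C7 is double-bonded to C5, and the two methylene groups close the ring between C5 and C3. Those methylene groups appear unchanged on both sides of the arrow.

The groups near the reacting atoms differ on the two sides of the molecule. C7 carries a trifluoromethyl group and is bonded to C5. C8 carries a methylene group whose oxygen belongs to an acetate ester, and it is bonded to C3. Both groups stay where they are in the diene, now on neighbouring ring carbons joined by the single bond. C3 and C5 carry stereo marks in the ketone and none in the diene, where each is a ring carbon with one hydrogen and a double bond.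

Counted from the minimum at the reactant end of the path, the energies are electronic, at B3LYP-D3(BJ)/def2-SVP in the gas phase; how far a bond has come is measured by the share made of its change in Wiberg bond order from end to end of the path. 32.6 kcal/mol is the barrier, +5.2 kcal/mol the reaction energy. At the saddle point C5-C4 measures 2.07 Å (bond order 0.41) and C3-C4 measures 2.12 Å (bond order 0.38). 56%: so far, on the mean, the two breaking bonds have come at the saddle point; over 333 steps of the class, computed alike, the median is 58%, and the middle eight tenths run from 56% to 60%: this step lies at the lower edge of that span, within a point of its end. Up to a reaction energy of +28.4 kcal/mol, their median, these steps make up the less uphill half, with saddle points at a median of 57%; the other half at 58%: within a point of each other: in this class the two halves do not part; this step is of the less uphill half. Its class beside two others computed alike, in the order of their median reaction energies; each gives that median and the median of how far the bonds have come at the saddle points: 233 steps of the kind a 1,3-dipolar cycloaddition of a diazo compound to an alkyne: -44.0 kcal/mol, 27%; 36 steps of the kind a transfer of two hydrogens from an amine borane to an imine: -19.1 kcal/mol, 38%; this step's own class, 333 steps: +28.4 kcal/mol, 58%. In this step's class the bonds have come within 2 points of the class's median in eight of ten or more of the steps: so much to allow for on a next step of the class.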